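Question: for the addition of methanol to `CNCC(=O)O` that gives `CNC(O)(O)COC`, which bonds change, in what sequence, where does the transition state lie, and how high is the barrier?

The labelled reaction is `C[NH:3][CH2:4][C:2](O)=[O:8].C[OH:1]>>C[O:1][CH2:4][C:2](O)([OH:8])[NH:3]C`. Start with what the drawing shows. N3 is a secondary amine nitrogen that carries a methyl group and is bonded to the methylene carbon C4. C4 is bonded to the carboxyl carbon C2, which bears a hydroxyl group and the doubly bonded oxygen O8. The second partner, methanol, brings O1 with its methyl group and the hydrogen H1. In the product N3 sits on C2, O1 sits on C4, and the former H1 sits on O8. Three bonds form, namely C2-N3, C4-O1 and O8-H1. Two bonds break, namely C4-N3 and O1-H1. The bond C2-O8 drops to a single bond. The reacting atoms form a ring of six atoms at the transition state.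

What would one expect from the structures alone? The forecaster reasoned that nothing in either partner eases the change. It reasoned that the carboxyl carbon should attract the nearby amine only weakly, that the bond from the methylene carbon to nitrogen should resist cleavage, and that methanol should attack a saturated carbon poorly. The forecaster expected a barrier of the kind that belongs to forced shifts of several bonds at once. On the sequence, the forecaster pictured the nitrogen swinging across while shared between the two carbons, with the methanol oxygen expected to close in as the old bond to nitrogen gives way. It reasoned that the proton would stay put until its oxygen had turned positive and the carbonyl oxygen had become a willing acceptor. The forecaster concluded that the nitrogen's old bond would change before the methanol hydroxyl bond, and that the proton transfer would trail as a second stage. The forecaster judged that the saddle would come after the heavy atoms had moved but before the proton had, and that its position should be central.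

Now the path itself, from the reactant end. Two conventions stand ahead of the numbers: charges are IAO charges and bond orders are Wiberg bond orders in the IAO basis, and unless something else is named, an energy here is an electronic energy at B3LYP-D3(BJ)/def2-SVP in the gas phase, and a barrier is counted from the complex of the two partners.

At the start of the stretch the thing to look at is where N3 stands relative to its two carbons, and how far away O1 still is from C4: 1% into the stretch of the path in which the bonds change, the electronic energy at B3LYP-D3(BJ)/def2-SVP in the gas phase stands at 25.8 kcal/mol above the complex of the two partners; C2-N3 is 1.95 Å long (bond order 0.23), O8-H1 is 1.89 Å long (0.06), C4-O1 is 2.67 Å long (0.01), O1-H1 is 0.99 Å long (0.80), C4-N3 is 1.47 Å long (0.94).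

Where does the top of the path come? In the calculation the transition state lies at 59% of the stretch of the path in which the bonds change. On its character, the blind forecast that the transition state would be central holds: judged by how far the bond changes have come, the transition state is central. The climb to it comes out as a barrier of 63.9 kcal/mol in electronic energy above the complex of the two partners at B3LYP-D3(BJ)/def2-SVP in the gas phase, and the single-point refinement on the same geometry has a barrier of 65.4 kcal/mol in electronic energy above the complex of the two partners at ωB97M-V/def2-TZVP//B3LYP-D3(BJ)/def2-SVP in the gas phase. Regarding the height, the blind forecast of 62.0 kcal/mol for the barrier in electronic energy above the complex of the two partners at B3LYP-D3(BJ)/def2-SVP in the gas phase lies 1.9 kcal/mol under the calculated value and counts as a hit.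

Beyond the saddle the atom to watch is H1, between O1 and O8, along with what remains between C4 and N3: 76% into the stretch of the path in which the bonds change, the electronic energy at B3LYP-D3(BJ)/def2-SVP in the gas phase stands at 54.9 kcal/mol above the complex of the two partners; C2-N3 is 1.48 Å long (bond order 0.90), O8-H1 is 1.31 Å long (0.42), C4-O1 is 1.78 Å long (0.66), O1-H1 is 1.21 Å long (0.45), C4-N3 is 2.18 Å long (0.17).

How do the two bonds to H1 relate? The computed path shows that along the path O8-H1 and O1-H1 change together. Turning to the sequence of the nitrogen's departure and the proton's: the blind forecast that C4-N3 would change before O1-H1 along the path holds: along the path O1-H1 lags behind C4-N3. The forecast that the path would run in two stages does not hold: the path runs in one stage.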